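The bonds to be made and broken can be read from the drawn reaction, `CO[C:9]#[CH:7].CCO[BH:5]OCC>>CCO[B:5](OCC)[C:9](OC)=[CH2:7]`: C9-B5 forms, C7-H5 forms and B5-H5 breaks, while C9-C7 drops to a double bond. The step drawn here, read from left to right, is a hydroboration of an alkyne by a free monomeric borane, boron and hydrogen adding to one side over four centres. In `[CH:7]#[C:9]OC` the methoxy group stands on C9, and C7 carries the terminal hydrogen. In `CCO[BH:5]OCC` B5 carries two ethoxy groups and H5. In `[CH2:7]=[C:9](OC)[B:5](OCC)OCC` B5 and the methoxy group both stand on C9, and C7 is a methylene end.

Where was the saddle point of this step located? It and the minima on both sides were optimised at B3LYP-D3(BJ)/def2-SVP, and every other level named here is a single point on those geometries. Two questions are open: how high is the barrier at each level, and how far does each value stand from the one at the geometry's own level?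

What does the geometry's own level say? What follows is electronic energy at B3LYP-D3(BJ)/def2-SVP in the gas phase, with each barrier counted from the separated molecules, wherever nothing else is named. The calculation finds a barrier that comes to 28.8 kcal/mol in electronic energy above the separated molecules at B3LYP-D3(BJ)/def2-SVP in the gas phase. Beside it stands a reaction energy of -61.7 kcal/mol in electronic energy between the separate, relaxed molecules of the two sides at B3LYP-D3(BJ)/def2-SVP in the gas phase.

What happens when the basis set is exchanged and the functional kept, as in B3LYP-D3(BJ)/6-31G(d)? On those geometries the step comes out with a barrier that comes to 29.9 kcal/mol in electronic energy above the separated molecules at B3LYP-D3(BJ)/6-31G(d)//B3LYP-D3(BJ)/def2-SVP in the gas phase. With it comes a reaction energy of -62.1 kcal/mol in electronic energy between the separate, relaxed molecules of the two sides at B3LYP-D3(BJ)/6-31G(d)//B3LYP-D3(BJ)/def2-SVP in the gas phase. From B3LYP-D3(BJ)/def2-SVP to B3LYP-D3(BJ)/6-31G(d)//B3LYP-D3(BJ)/def2-SVP the barrier, counted from the separated molecules, rises by 1.1 kcal/mol; both barriers are in electronic energy in the gas phase.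

A second functional appears at two levels, with two basis sets. Which values belong to M06-2X/6-31G(d)? The step has a barrier that comes to 29.9 kcal/mol in electronic energy above the separated molecules at M06-2X/6-31G(d)//B3LYP-D3(BJ)/def2-SVP in the gas phase, and its two sides are separated by a reaction energy of -60.8 kcal/mol in electronic energy between the separate, relaxed molecules of the two sides at M06-2X/6-31G(d)//B3LYP-D3(BJ)/def2-SVP in the gas phase. From B3LYP-D3(BJ)/def2-SVP to M06-2X/6-31G(d)//B3LYP-D3(BJ)/def2-SVP the barrier, counted from the separated molecules, rises by 1.1 kcal/mol; both barriers are in electronic energy in the gas phase.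

And with the other basis set, at M06-2X/6-311+G(d,p)? On those geometries the calculation returns a barrier that comes to 32.9 kcal/mol in electronic energy above the separated molecules at M06-2X/6-311+G(d,p)//B3LYP-D3(BJ)/def2-SVP in the gas phase. Its counterpart for the whole step is a reaction energy of -57.2 kcal/mol in electronic energy between the separate, relaxed molecules of the two sides at M06-2X/6-311+G(d,p)//B3LYP-D3(BJ)/def2-SVP in the gas phase. From B3LYP-D3(BJ)/def2-SVP to M06-2X/6-311+G(d,p)//B3LYP-D3(BJ)/def2-SVP the barrier, counted from the separated molecules, rises by 4.1 kcal/mol; both barriers are in electronic energy in the gas phase.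

Two levels remain, each with a functional and a basis set of its own. What does PBE0-D3(BJ)/def2-TZVP give? The calculation arrives at a barrier that comes to 28.4 kcal/mol in electronic energy above the separated molecules at PBE0-D3(BJ)/def2-TZVP//B3LYP-D3(BJ)/def2-SVP in the gas phase. Alongside stands a reaction energy of -60.5 kcal/mol in electronic energy between the separate, relaxed molecules of the two sides at PBE0-D3(BJ)/def2-TZVP//B3LYP-D3(BJ)/def2-SVP in the gas phase. From B3LYP-D3(BJ)/def2-SVP to PBE0-D3(BJ)/def2-TZVP//B3LYP-D3(BJ)/def2-SVP the barrier, counted from the separated molecules, moves by 0.4 kcal/mol: the two values count as about the same; both barriers are in electronic energy in the gas phase.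

What, finally, does ωB97X-D/6-311+G(d,p) give? On the same geometries the step shows a barrier that comes to 31.9 kcal/mol in electronic energy above the separated molecules at ωB97X-D/6-311+G(d,p)//B3LYP-D3(BJ)/def2-SVP in the gas phase. For the two sides there is a reaction energy of -58.9 kcal/mol in electronic energy between the separate, relaxed molecules of the two sides at ωB97X-D/6-311+G(d,p)//B3LYP-D3(BJ)/def2-SVP in the gas phase. From B3LYP-D3(BJ)/def2-SVP to ωB97X-D/6-311+G(d,p)//B3LYP-D3(BJ)/def2-SVP the barrier, counted from the separated molecules, rises by 3.1 kcal/mol; both barriers are in electronic energy in the gas phase.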